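`COC(=O)[C:7](C)=[N+:8]=[N-:4].C[C:6]#[C:1]c1ncco1`

I start with the ring of five atoms in which the bonds change: C7, N8, N4, C6 and C1. The reaction as drawn is `COC(=O)[C:7](C)=[N+:8]=[N-:4].C[C:6]#[C:1]c1ncco1>>COC(=O)[C@:7]1(C)[N:8]=[N:4][C:6](C)=[C:1]1c1ncco1`. As drawn, from left to right, this step is a 1,3-dipolar cycloaddition of a diazo compound to an alkyne.

I read the diazo compound first. C7 carries a methyl group and the ester group, and it is double-bonded to N8. N8 has the formal positive charge. N4 has the formal negative charge and stands at the end of the chain. Now the alkyne. C6 carries a methyl group, C1 carries the oxazole ring, and a triple bond joins C1 to C6.

Next I pair the ends. C7 is joined to C1 and N4 to C6, so a ring closes. Two bonds form: C7-C1 and N4-C6. C7-N8 drops to a single bond. C1-C6 drops to a double bond. N8-N4 is drawn double on both sides, so I give it no word of change. In the drawn product C7 holds four single bonds: to the ester group, the methyl group, N8 and C1. The oxazole ring is drawn alike on both sides. That settles the structures.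

What stays open is the height of the saddle point and its place on the path. I want numbers for both now. Energies need one convention: unless the sentence names something else, read every energy as electronic energy at B3LYP-D3(BJ)/def2-SVP in the gas phase and every barrier as measured from the complex of the two partners. Bond orders need another: bond orders are Wiberg bond orders in the IAO basis.

I take C7-C1 and N4-C6 as the two bonds to watch. The point at 24% of the stretch of the path in which the bonds change has an electronic energy at B3LYP-D3(BJ)/def2-SVP in the gas phase of 21.3 kcal/mol above the complex of the two partners, with 2.42 Å for C7-C1 (bond order 0.15), 2.27 Å for N4-C6 (0.20).

Where does the transition state lie? The transition state comes at 35% of the stretch of the path in which the bonds change.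

How high is it? The calculation puts it at a 23.0 kcal/mol barrier at B3LYP-D3(BJ)/def2-SVP in the gas phase, in electronic energy, above the complex of the two partners. Beside that stands a 23.6 kcal/mol barrier at ωB97M-V/def2-TZVP//B3LYP-D3(BJ)/def2-SVP in the gas phase, in electronic energy, above the complex of the two partners.

How far has the bond order changed at that saddle point? At the transition state the two forming bonds stand, on average, at 28% of their change in bond order; under 40% counts as early and over 60% as late, so it is early; the per cent of the stretch measures something else, the place on the way.

I commit to one picture of the route now. The path has a single stage.

I look at C7-C1 and N4-C6 again. The point at 100% of the stretch of the path in which the bonds change has an electronic energy at B3LYP-D3(BJ)/def2-SVP in the gas phase of 23.4 kcal/mol below the complex of the two partners, with 1.57 Å for C7-C1 (bond order 0.93), 1.47 Å for N4-C6 (1.05).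

From the point at 100% of that stretch the energy has 16.8 kcal/mol yet to fall to the minimum at the product end of the path. The step has a reaction energy of -40.2 kcal/mol at B3LYP-D3(BJ)/def2-SVP in the gas phase, in electronic energy, between the minima at the two ends of the path.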